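`COC(=O)[C@@:4]12[C@H](Br)[C@@H](C)[C@@H:9]([CH:2]=[CH:1]1)[O:5][C:6]2=O`

The bonds that have to break are C4-C6 and C9-O5, and the reaction as drawn is `COC(=O)[C@@:4]12[C@H](Br)[C@@H](C)[C@@H:9]([CH:2]=[CH:1]1)[O:5][C:6]2=O>>COC(=O)[C:4]1=[CH:1][CH:2]=[CH:9][C@H](C)[C@H]1Br.O=[C:6]=[O:5]`. As drawn, from left to right, this step is a retro-Diels-Alder loss of carbon dioxide from the bicyclic adduct of a 2-pyrone and an alkene.

The reactant `COC(=O)[C@@:4]12[CH:1]=[CH:2][C@@H:9]([O:5][C:6]1=O)[C@H](C)[C@H]2Br` is a bridged bicycle with C4 and C9 as its two bridgehead atoms, and three bridges of two atoms each run between them. The first bridge is the alkene unit, with C1 bonded to C4 and C2 bonded to C9. The second is the lactone unit: C6 is a carbonyl carbon bonded to C4 and to the ring oxygen O5, and O5 is bonded to C9. The third is a saturated pair of carbons: the one bonded to C4 carries a bromine atom and a hydrogen, and the one bonded to C9 carries a methyl group and a hydrogen. Any two of the bridges, with the bridgeheads, make up a ring of six atoms. C4 bears no hydrogen. Its four neighbours are C1, C6, the bromine-bearing carbon and the carbonyl carbon of a methyl ester group. C9 bears one hydrogen, and its other neighbours are C2, O5 and the methyl-bearing carbon. The two breaking bonds therefore differ as drawn: C4-C6 joins two carbons, whereas C9-O5 joins a carbon to an oxygen. No pair of atoms that is unbonded in the reactant becomes bonded in the products.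

With C4-C6 and C9-O5 broken, C6, O5 and the carbonyl oxygen on C6 leave as `O=[C:6]=[O:5]`, and O5-C6 rises to a double bond. The six carbons left in the ring form the cyclohexadiene `COC(=O)[C:4]1=[CH:1][CH:2]=[CH:9][C@H](C)[C@H]1Br`. In this ring C4-C1 rises to a double bond, C2-C9 rises to a double bond, and C1-C2 drops to a single bond. The ester group stays on C4, which is now an alkene carbon. The bromine-bearing carbon stays next to C4, and the methyl-bearing carbon stays next to C9. Neither of these two saturated carbons changes its drawn bonds in the step.

Counted from the minimum at the reactant end of the path, the energies are electronic, at B3LYP-D3(BJ)/def2-SVP in the gas phase; how far a bond has come is measured by the share made of its change in Wiberg bond order from end to end of the path. 28.2 kcal/mol up to the saddle point, -23.3 kcal/mol from end to end of the path. The saddle point in numbers: C4-C6 1.86 Å (bond order 0.52) and C9-O5 2.09 Å (bond order 0.32). There the two breaking bonds have come 53% of their way on the mean; in its class, 246 steps computed alike, the median is 54% and eight of ten lie between 53% and 55%: this step lies at the lower edge of that span, within a point of its end. Halved at the median of their reaction energies, -9.5 kcal/mol, these steps show a median of 54% at the saddle points of the more downhill half and of 54% in the other half: within a point of each other: in this class the two halves do not part; this step is of the more downhill half. Its class beside two others computed alike, in the order of their median reaction energies; each gives that median and the median of how far the bonds have come at the saddle points: a 1,3-dipolar cycloaddition of an azomethine ylide to an alkene, 263 steps: -43.1 kcal/mol, 26%; this step's class, 246 steps: -9.5 kcal/mol, 54%; a [3,3]-sigmatropic shift of an allylic azide (Winstein rearrangement), 72 steps: +3.5 kcal/mol, 52%. Over the steps of this step's class the bond in C4-C6's place is the further along at the saddle point in 0 of every 100, the one in C9-O5's place in 100; in 0 the two are level or no call can be made; in this step C9-O5 is the further along. Within one point of the median of this step's class: there lie eight of ten or more of its steps, and so much a next step of the class has to allow for.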